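`C[N:1]=[N+:3]=[N-:8].c1coc(C[C:4]#[CH:9])n1>>C[n:1]1[n:3][n:8][cH:9][c:4]1Cc1ncco1`

`COC[N:1]=[N+:3]=[N-:8].c1coc(C[C:4]#[CH:9])n1>>COC[n:1]1[n:3][n:8][cH:9][c:4]1Cc1ncco1`

Read from left to right, both reactions drawn here are of one class: each is a 1,3-dipolar cycloaddition of an azide to an alkyne.

In the methyl member and the methoxymethyl member alike, the alkyne partner is the same molecule: a terminal alkyne in which C4 carries a methylene bridge to an oxazole ring and C9 carries a hydrogen. The bridge is bonded to the ring carbon that stands between the ring oxygen and the ring nitrogen. The azide chain is also the same in both: N1 is bonded to the group that varies, the central N3 bears the formal positive charge, and the terminal N8 bears the formal negative charge. Two bonds form in each reaction, N1-C4 and N8-C9, and no bond breaks as drawn. C4-C9, a triple bond in the alkyne, ends as a ring bond, and N3-N8 also ends as a ring bond. The one change lies on N1, an atom that gains a bond: the methyl member has a methyl group there, and the methoxymethyl member has a methoxymethyl group, attached through its methylene carbon. Each product is a five-membered triazole ring that carries this group on one nitrogen and the oxazole-bearing methylene on the neighbouring carbon; the other ring carbon carries the hydrogen.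

A gap is called only where it is larger than 1.0 kcal/mol; a barrier means, for both members, the height above the separated molecules; no structure is optimised anew for either level: the geometries are those of B3LYP-D3(BJ)/def2-SVP; the kind of energy and the medium stay the same throughout: electronic energy, in the gas phase.

The barriers at B3LYP/def2-SVP are 17.5 kcal/mol for the methyl member and 19.3 kcal/mol for the methoxymethyl member; the methyl member's is the lower by 1.8 kcal/mol.

At B3LYP-D3(BJ)/def2-SVP one finds a barrier of 10.9 kcal/mol for the methyl member and of 10.5 kcal/mol for the methoxymethyl member; at 0.4 kcal/mol apart the two are too close to call.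

The change from B3LYP/def2-SVP to B3LYP-D3(BJ)/def2-SVP moves the methyl member's barrier by -6.6 kcal/mol and the methoxymethyl member's by -8.8 kcal/mol; the methoxymethyl member's barrier less the methyl member's makes a gap of +1.8 kcal/mol before the change and of -0.4 kcal/mol after, a move of 2.2 kcal/mol.

Over 420 counted pairs, made of 327 reactions of this class, a barrier's move has a median size of 6.4 kcal/mol, a gap's move one of 0.6 kcal/mol, and eight of ten gaps move by no more than 1.4 kcal/mol; of the 213 pairs whose gap is called at B3LYP/def2-SVP, the order at B3LYP-D3(BJ)/def2-SVP is the same in 163, the reverse in 7 and too close to call in 43; this pair is one of those counted.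

As for a further pair of this class, carry the gap over from B3LYP/def2-SVP to B3LYP-D3(BJ)/def2-SVP unchanged and allow 1.4 kcal/mol, which covers eight cases of ten; the barriers themselves move at least twice as far: 6.4 kcal/mol in the median against 0.6 kcal/mol; none of these numbers says how accurate either level is.

The gap of this pair moves by 2.2 kcal/mol, which lies beyond the 1.4 kcal/mol that covers eight cases of ten; and the order that is called at B3LYP/def2-SVP cannot be called at B3LYP-D3(BJ)/def2-SVP.

How often such an estimate holds was counted on some computed cases of the class; for further cases it may hold less often.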